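`C[O:4][CH:1](N)[NH:8][CH3:3]`

The ring of atoms in which the bonds change, four of them at the saddle point, is C1, O4, C3 and N8 in `C[O:4][CH:1](N)[NH:8][CH3:3]>>[H]/[N:8]=[CH:1]\N.C[O:4][CH3:3]`. This step is classed by the bonds that change in it: a carbon-oxygen bond forms, a carbon-nitrogen bond breaks, a carbon-oxygen bond breaks and a carbon-nitrogen single bond becomes a double bond; the other members are steps that start from one molecule, taken from two public data sets and computed anew, that share this pattern. The sorting looks at the changing bonds and at which of them share an atom, at nothing beyond in the molecule; the members hold up to 10 non-hydrogen atoms.

The reactant is one neutral molecule built on C1, an open-chain carbon with four single bonds: one to a hydrogen, one to an amino group, one to O4 of a methoxy group and one to N8 of a methylamino group. That puts three heteroatoms on C1, two nitrogens and one oxygen. O4 is bonded to C1 and to a methyl carbon that carries no label. N8 is bonded to C1, to one hydrogen and to C3. C3 is the methyl carbon of the methylamino group, with three hydrogens and N8 as its neighbours. No formal charge is drawn on any atom.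

Now the labels on the changes: C3-O4 forms, C3-N8 breaks, C1-O4 breaks and C1-N8 rises to a double bond. Two molecules come out. One is formamidine, `[H]/[N:8]=[CH:1]\N`, where N8 now bears one hydrogen and a double bond to C1, and C1 now bears a hydrogen, the amino group and that double bond. The other is dimethyl ether, `C[O:4][CH3:3]`, where O4 now bears C3 and the unlabelled methyl carbon.

The two barriers are taken from the minimum at the reactant end of the path; one level serves throughout, B3LYP-D3(BJ)/def2-SVP, for geometries and harmonic frequencies too; free energies are for an ideal gas at 1 atm, 298.15 K; in this class one molecule passes through the saddle point. The Gibbs free energy of activation is the electronic barrier plus the changes in zero-point energy and thermal enthalpy, plus the entropy term, which is minus the temperature times the change in entropy. This step's barrier is 89.0 kcal/mol in electronic energy and 83.9 kcal/mol in free energy: a correction of -5.1 kcal/mol. A lone molecule gives up neither its translation nor much of its rotation on the way up, so the entropy term stays small: -1.5 kcal/mol. -2.9 kcal/mol is the median correction over 134 of the class's steps, and -4.4 kcal/mol to -1.5 kcal/mol holds four in five of them; the step told here lies under that range. Taking 2.9 kcal/mol off the electronic barrier of each of these steps gave the one in free energy to within 1.5 kcal/mol in at least four cases in five: the margin to keep. Applied here the rule yields 86.1 kcal/mol, the calculation 83.9 kcal/mol; that leaves 2.2 kcal/mol, which is outside the margin.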